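`C[Si](C)(C)O[C:2]1=[C:7](C)[CH2:8][CH:6]=[CH:1][CH2:9]1>>C[Si](C)(C)O[c:2]1[c:7](C)[cH:8][cH:6][cH:1][cH:9]1.[H][H]`

`C[C:7]1=[C:2](c2c(F)c(F)c(F)c(F)c2F)[CH2:9][CH:1]=[CH:6][CH2:8]1>>C[c:7]1[c:2](-c2c(F)c(F)c(F)c(F)c2F)[cH:9][cH:1][cH:6][cH:8]1.[H][H]`

Each of the two reactions drawn here, read from left to right, is a loss of dihydrogen from a cyclohexa-1,4-diene to an arene.

One group on one carbon separates the two structures: the trimethylsiloxy member carries on C2 an oxygen that leads on to a silicon with three methyl groups, and the pentafluorophenyl member carries on C2 a benzene ring with five fluorines, joined through a ring carbon. Everything else in the reactants is common to both members. Each reactant is built on a six-membered carbon ring. Its drawn double bonds are C2-C7 and C6-C1, and a methyl group stands on C7. The two methylene carbons of the ring are C9, which holds H9, and C8, which holds H8. They lie opposite each other, with C2 and C7 on one side of the ring and C1 and C6 on the other.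

In both members, H9-H8 forms, and H9-C9 and C8-H8 break. One hydrogen leaves each methylene carbon, and the two depart as one molecule. The varied group sits next to a reacting atom: C2 is bonded directly to C9, the carbon that gives up H9. C8 is further off, reached from C2 through C7. The products in each case are dihydrogen and a benzene ring with the methyl group on C7 and the varied group on the neighbouring C2, and C9, C1, C6 and C8 each keep one hydrogen.

The two barriers have the same kind of zero: the reactant at its lowest located minimum; every barrier below is an electronic energy at B3LYP-D3(BJ)/def2-SVP; gaps of 1.0 kcal/mol or less are left uncalled; each structure is the one optimised in the gas phase, with the solvent model added by a single-point calculation.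

In the gas phase one finds a barrier of 47.5 kcal/mol for the trimethylsiloxy member and of 46.1 kcal/mol for the pentafluorophenyl member: the two lie 1.4 kcal/mol apart, and the pentafluorophenyl member has the lower barrier.

The barriers in a conductor-like polarizable continuum model of acetonitrile are 47.3 kcal/mol for the trimethylsiloxy member and 45.8 kcal/mol for the pentafluorophenyl member, a gap of 1.5 kcal/mol with the pentafluorophenyl member as the lower.

Going from the gas phase to the conductor-like model of acetonitrile, the barrier of the trimethylsiloxy member moves by -0.2 kcal/mol, that of the pentafluorophenyl member by -0.3 kcal/mol; the gap between the two, counted as the pentafluorophenyl member's barrier less the trimethylsiloxy member's, changes from -1.4 kcal/mol to -1.5 kcal/mol, by 0.1 kcal/mol.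

For the 107 pairs counted in this class, which 71 reactions make up, by size, the median move is 0.3 kcal/mol for a barrier and 0.1 kcal/mol for a gap, and eight gaps of ten move by 0.2 kcal/mol or less; among the 45 pairs with a called gap in the gas phase the order is the same in the conductor-like model of acetonitrile for 44, the other way round for none and too close to call for 1; the count takes in this pair too.

When a further pair of the class is taken up, the gap in the gas phase carries over to the conductor-like model of acetonitrile as it is, within 0.2 kcal/mol in eight cases of ten; a barrier by itself moves by 0.3 kcal/mol in the median, at least twice as far as a gap (0.1 kcal/mol); none of these numbers says how accurate the continuum model is.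

This pair's own move of the gap, 0.1 kcal/mol, lies within the 0.2 kcal/mol that covers eight cases of ten; the order of the two holds, with the pentafluorophenyl member the lower in the gas phase as in the conductor-like model of acetonitrile.

How often such an estimate holds was counted on some computed cases of the class; for further cases it may hold less often.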